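In this case two bonds are at stake, and the whole change is written in `CC(C)(C)[S@:1]([CH2:6][CH:7]=[CH2:4])=[O:5]>>CC(C)(C)[S:1][O:5][CH2:4][CH:7]=[CH2:6]`: C4-O5 forms and C6-S1 breaks. Read from the left, the structure is a sulfoxide. S1 carries a tert-butyl group, the oxygen O5 and an allyl chain, and the chain is attached through its methylene carbon C6. C7 is the inner carbon of that chain, and C4 is its terminal alkene carbon, joined to C7 by the drawn double bond. O5 is bonded to S1 alone, and no bond links it to any carbon of the chain. Read from the right, the structure is a sulfenate ester. S1 keeps the tert-butyl group and O5, and O5 now carries the chain through C4. The chain therefore ends up attached by its other end, and its two ends have exchanged roles: C4 becomes the methylene carbon and C6 becomes the terminal alkene carbon. Reactant and product are isomers, with the same atoms on both sides. The left-hand structure also has its configuration at S1 marked, with three groups on that sulfur; on the right S1 bears two groups and the mark is gone. At the saddle point the reacting atoms form a ring of five atoms. How high is the barrier to this step?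

Each number in a solvent rests on single points at the gas-phase geometries, in electronic energy at B3LYP-D3(BJ)/def2-SVP, and is set against the gas phase; the barrier is counted from the minimum at the reactant end of the path; up to 0.5 kcal/mol counts as about the same. In the calculation this step has a barrier of 13.6 kcal/mol in the gas phase. C4 and C6 are the two ends of one chain, and C7 stands between them in both structures. In the conductor-like model acetonitrile raises the barrier by 3.0 kcal/mol and toluene raises it by 1.6 kcal/mol. In SMD acetonitrile raises the barrier by 2.3 kcal/mol and toluene raises it by 0.8 kcal/mol. Between the conductor-like model and SMD the barrier differs most for toluene: by 0.8 kcal/mol, SMD's being the lower. The tert-butyl group is bonded to S1 in both structures. Charges are IAO charges. The labelled atoms are, as drawn, the sulfur S1, its oxygen O5 and the three chain carbons C4, C7 and C6; at them C4-O5 forms, C6-S1 breaks, C7-C6 rises to a double bond, and C4-C7 and S1-O5 each drop to a single bond. Signs aside, the labelled atoms bear 0.73 e less charge at the transition state than at the reactant end of the path. In every 100 steps computed alike whose labelled atoms bear over 0.10 e less charge, signs aside, at the transition state, acetonitrile in the conductor-like model lowers the barrier in 31, raises it in 33 and leaves it about the same in 36: this step belongs to the 33 with the higher barrier; in SMD acetonitrile raises this step's barrier. This step's gas-phase barrier is better taken from ωB97M-V/def2-TZVP, which on the same geometries gives 25.4 kcal/mol.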